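`CC[C:1]#[N+:4][CH2-:7].c1ccc([C:5]#[CH:6])nc1`

You have two bonds to make in this step, C1-C5 and C7-C6, and the reaction as drawn is `CC[C:1]#[N+:4][CH2-:7].c1ccc([C:5]#[CH:6])nc1>>CC[C:1]1=[N:4][CH2:7][CH:6]=[C:5]1c1ccccn1`. Nothing is drawn as breaking.

Read the left-hand side with me. In `[CH2-:7][N+:4]#[C:1]CC` the chain runs from the ethyl group to C1, on through N4, and stops at the methylene end, C7. N4 carries a formal positive charge and C7 a formal negative one. In `[CH:6]#[C:5]c1ccccn1` the triple bond C5-C6 has the pyridine ring on C5 and a hydrogen on C6.

Now pair the atoms up: C1 goes to C5, and C7 goes to C6. On the right of the arrow, C5-C6 and C1-N4 are each drawn as a double bond, where the left side has a triple one. The drawn product `CCC1=NCC=C1c1ccccn1` holds a ring of five atoms, with the ethyl group and the pyridine ring on neighbouring ring atoms.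

As drawn, from left to right, this step is a 1,3-dipolar cycloaddition of a nitrile ylide to an alkyne.

To walk along the path you need a convention. The setting, unless another is named: electronic energy, B3LYP-D3(BJ)/def2-SVP, the gas phase, with a barrier measured from the complex of the two partners, and the bond orders are of Wiberg's kind, in the IAO basis and the charges are IAO charges.

A few things are open, and we take them one at a time as we walk from the reactant end towards the product end.

Where do C1, C5, C7 and C6 stand at the opening of the stretch?

The point at 2% of the stretch of the path in which the bonds change has an electronic energy at B3LYP-D3(BJ)/def2-SVP in the gas phase of 6.1 kcal/mol above the complex of the two partners, with 2.73 Å for C1-C5 (bond order 0.05), 2.92 Å for C7-C6 (0.06).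

Where does the transition state lie?

29% of the stretch of the path in which the bonds change lies before the transition state.

How high is it?

The calculation gives an 8.6 kcal/mol barrier at B3LYP-D3(BJ)/def2-SVP in the gas phase, in electronic energy, above the complex of the two partners, and beside it stands a 9.7 kcal/mol barrier at ωB97M-V/def2-TZVP//B3LYP-D3(BJ)/def2-SVP in the gas phase, in electronic energy, above the complex of the two partners.

And how far has the bond making got there?

The two forming bonds have made 17% of their change in bond order at the transition state, on average: by that measure (under 40% early, over 60% late) it is early; where it lies on the way, in per cent of the stretch, is another measure.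

On the right of the arrow, C1-C5 and C7-C6 are both drawn as single bonds. Now look at them again near the close of the stretch: the point at 99% of the stretch of the path in which the bonds change has an electronic energy at B3LYP-D3(BJ)/def2-SVP in the gas phase of 71.0 kcal/mol below the complex of the two partners, with 1.65 Å for C1-C5 (bond order 0.97), 1.54 Å for C7-C6 (1.01).

At 99% of that stretch the path is not yet at its end: the energy there lies 18.2 kcal/mol above the minimum at the product end of the path.

In the calculation, the step has a reaction energy of -89.2 kcal/mol at B3LYP-D3(BJ)/def2-SVP in the gas phase, in electronic energy, between the minima at the two ends of the path.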